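Which bonds change in the step `O=C[C:7]([CH:5]=[CH2:2])=[N+:9]=[N-:3]>>O=C[C:7]1=[CH:5][CH2:2][N:3]=[N:9]1`, and what are the molecules on its two sides? The step drawn here, read from left to right, is a 1,5-electrocyclisation of a vinyldiazo compound to a 3H-pyrazole. C7, the carbon of the diazo group, carries a formyl group and a vinyl group. C5 is the vinyl carbon bonded to C7 and bears one hydrogen, while C2 is the methylene end of the vinyl group. N9 is the inner diazo nitrogen, bonded to C7 and drawn with a formal positive charge; N3 is the outer one, drawn with a formal negative charge. The reactant is an open chain. The product is a neutral five-membered ring of three carbons and two nitrogens. In the product, N3 and N9 carry no formal charge. The drawing has one new bond and none that is gone: C2-N3 forms and closes the ring. C2-C5 drops to a single bond, and C2 is now a ring methylene between C5 and N3. C5-C7 rises to a double bond, and C7-N9 drops to a single bond. The comparison is of electronic energies in the gas phase; the two levels differ in how the energy is computed, not in the structures: the geometries are those of B3LYP-D3(BJ)/def2-SVP; reaction energies are differences between the reactant and the product, each at its lowest located minimum. At M06-2X/def2-TZVP this step's reaction energy is -2.3 kcal/mol; at ωB97M-V/def2-TZVP it is -6.3 kcal/mol: a shift of -4.0 kcal/mol. Within the class, over 97 counted steps, the median shift is -3.8 kcal/mol and eight of ten fall between -4.5 kcal/mol and -3.5 kcal/mol; this step is among those counted and lies inside that span. For a further step of this class, take 3.8 kcal/mol off its reaction energy at M06-2X/def2-TZVP to estimate the one at ωB97M-V/def2-TZVP, usually to within 0.7 kcal/mol, as far as that span reaches from the median; what the margin covers is the shift's spread among the counted steps, not the error of either level. This step by the rule: -2.3 kcal/mol less 3.8 kcal/mol comes to -6.1 kcal/mol, against -6.3 kcal/mol at ωB97M-V/def2-TZVP, a gap of 0.2 kcal/mol, inside the margin.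

How often such an estimate holds was counted on some computed cases of the class; for further cases it may hold less often.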